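What sits on the reacting atoms? In `CC[O:9][C@:8]1(CC2CC2)[N:2]=[N:3]1`, C8 carries an ethoxy group through O9 and a cyclopropylmethyl group, and it is bonded to both N2 and N3, which are joined to each other by a double bond. The molecule holds two three-membered rings. The cyclopropane ring stands one carbon away from C8, while O9 sits directly on it. The reaction as drawn is `CC[O:9][C@:8]1(CC2CC2)[N:2]=[N:3]1>>CC[O:9][C:8]CC1CC1.[N:2]#[N:3]`. The step drawn here, read from left to right, is a loss of dinitrogen from a diazirine to a carbene.

Two bonds have to break, C8-N2 and C8-N3, and N2-N3 is drawn double on the left and triple on the right. In `CC[O:9][C:8]CC1CC1`, C8 keeps two bonds, to O9 and to the methylene carbon of the side chain. Do the two breaks belong to a single stage, or does an intermediate stand between them? Along the path the bonds change in one stage.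

How long are the two breaking bonds at the saddle point? In the reactant the calculation has a C8-N2 distance of 1.45 Å at the reactant end of the path and a C8-N3 distance of 1.46 Å. The saddle point shows 1.71 Å for C8-N2 and 2.01 Å for C8-N3 at the transition state.

How much bonding remains there? The charges are IAO charges and the bond orders are of Wiberg's kind, in the IAO basis, at B3LYP-D3(BJ)/def2-SVP. The bond order of C8-N2 at the transition state, 0.68, is larger than that of C8-N3, 0.53. And what of the nitrogen pair, and of O9-C8, which is drawn single on both sides? The optimised structure has N2-N3 with a bond order of 2.32 at the transition state and O9-C8 with a bond order of 1.25. Which way does charge move at C8? The calculation has a charge of 0.33 e on C8 at the reactant end of the path and a charge of 0.16 e on C8 at the transition state.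

Where does this point lie between reactant and product? The two breaking bonds have made 36% of their change in bond order on average, and the step has a synchronicity of 0.77 at the transition state. This is an early transition state.

How high is the climb to it? Here the level is ωB97M-V/def2-TZVP//B3LYP-D3(BJ)/def2-SVP in the gas phase, energies are told in free energy (low modes after Grimme, 1 M) and a barrier is measured from the reactant at its lowest located minimum, save where something else is named. The calculation gives a barrier of 27.7 kcal/mol at ωB97M-V/def2-TZVP//B3LYP-D3(BJ)/def2-SVP in the gas phase, in free energy (low modes after Grimme, 1 M), above the reactant at its lowest located minimum. And where does the step end? It closes with a reaction energy of -13.9 kcal/mol at ωB97M-V/def2-TZVP//B3LYP-D3(BJ)/def2-SVP in the gas phase, in free energy (low modes after Grimme, 1 M), between the separate, relaxed molecules of the two sides.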